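Notes to self on the rearrangement of `CCO[C@H:1]([O:9][CH:4]=[CH2:7])[CH:3]=[CH2:6]`. Reading the drawing: C1 is the carbon in the middle of everything. It carries an ethoxy group, a hydrogen, the oxygen O9 and the vinyl carbon C3, which is doubly bonded to the terminal methylene C6. On the other side, O9 is bonded to C4, and C4 is doubly bonded to the terminal methylene C7. So the chain C6, C3, C1, O9, C4, C7 has a double bond at each end and the C1 to O9 single bond in its middle.

The product is `CCO/[CH:1]=[CH:3]\[CH2:6][CH2:7][CH:4]=[O:9]`. Going through the bonds: C7-C6 forms. O9-C1 breaks. C4-O9 rises to a double bond, which gives the aldehyde. C1-C3 rises to a double bond, now bearing the ethoxy group. C7-C4 drops to a single bond, and C3-C6 drops to a single bond. At the saddle point the reacting atoms form a ring of six atoms, in a chair shape.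

Convention for what comes next: the level is B3LYP-D3(BJ)/def2-SVP in the gas phase and the energies are given in electronic energy, unless something else is named; a barrier is counted from the reactant at its lowest located minimum. The saddle point and the minima on both sides were optimised at B3LYP-D3(BJ)/def2-SVP; the two other levels are single points on those geometries.

Questions to keep open. How high is the barrier? How far does the number differ once the level is changed? What does the reaction energy look like at each level?

Shifts come before the barriers themselves. For one of the other levels, in electronic energy in the gas phase, the change from B3LYP-D3(BJ)/def2-SVP to M06-2X/def2-TZVP//B3LYP-D3(BJ)/def2-SVP raises the barrier, counted from the reactant at its lowest located minimum, by 7.2 kcal/mol. For the remaining one, in electronic energy in the gas phase, the change from B3LYP-D3(BJ)/def2-SVP to ωB97M-V/def2-TZVP//B3LYP-D3(BJ)/def2-SVP raises the barrier, counted from the reactant at its lowest located minimum, by 6.5 kcal/mol.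

Now the barriers, same order of levels: on the geometries optimised at B3LYP-D3(BJ)/def2-SVP, the saddle point's and those of the minima on both sides, the barrier in electronic energy above the reactant at its lowest located minimum in the gas phase comes to 23.2 kcal/mol at B3LYP-D3(BJ)/def2-SVP, 30.4 kcal/mol at M06-2X/def2-TZVP and 29.7 kcal/mol at ωB97M-V/def2-TZVP.

Reaction energies, kept apart. At the geometry's own level the calculation finds a reaction energy of -17.4 kcal/mol in electronic energy between the separate, relaxed molecules of the two sides at B3LYP-D3(BJ)/def2-SVP in the gas phase. Next comes a reaction energy of -14.5 kcal/mol in electronic energy between the separate, relaxed molecules of the two sides at M06-2X/def2-TZVP//B3LYP-D3(BJ)/def2-SVP in the gas phase. The third entry is a reaction energy of -16.1 kcal/mol in electronic energy between the separate, relaxed molecules of the two sides at ωB97M-V/def2-TZVP//B3LYP-D3(BJ)/def2-SVP in the gas phase.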